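`C/[C:9](=[CH:2]/O)[C@@H:1](C)[O:5]O`

Question: for the shift of the hydroperoxy oxygen O5 from C1 to C2 in `C/[C:9](=[CH:2]/O)[C@@H:1](C)[O:5]O`, how high is the barrier, how long are the two changing carbon-oxygen bonds at the saddle point, and where does the transition state lie between the two sides?

The forecaster thought at once of an allylic shift of the hydroperoxy group over three carbons. It reasoned that such a shift on one side of the three-carbon unit would lack a good orbital match as a purely pericyclic event. The forecaster pictured the transition state as a tight, polarised pair, in which a cation-like three-carbon unit would face an anion-like hydroperoxy group. The forecaster judged the hydroxyl group on C2 to be the decisive group, and it thought that this group would steady the positive charge. It expected the two methyl groups to add some further support. The forecaster argued that charge separation without a surrounding medium would be costly, and it reasoned that the barrier should therefore stand above that of an ordinary pericyclic shift. With the oxygen expected to bridge the three carbons, the forecaster pictured both partial carbon-oxygen bonds as long, and it guessed the breaking one to be somewhat shorter than the forming one. The transition state as a whole was expected to be central.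

Now the structures as drawn. The labelled reaction is `C/[C:9](=[CH:2]/O)[C@@H:1](C)[O:5]O>>C/[C:9]([C@@H:2](O)[O:5]O)=[CH:1]\C`. In the reactant O5 is bonded to C1, which carries a methyl group and is bonded to C9, and C9 is doubly bonded to C2, the carbon with the hydroxyl group. In the product `C/[CH:1]=[C:9](\C)[C@@H:2](O)[O:5]O` C2 carries both the hydroxyl and the hydroperoxy group. Between the two pictures C1-O5 breaks and C2-O5 forms. C9-C2 drops to a single bond, and C1-C9 rises to a double bond. The reacting atoms C1, C9, C2 and O5 make a ring of four atoms at the transition state.

For the geometry the calculation gives C2-O5 at 2.27 Å and C1-O5 at 2.25 Å at the transition state. On what the next quantities mean: charges are IAO charges and bond orders are Wiberg bond orders in the IAO basis, at B3LYP-D3(BJ)/def2-SVP on the data set's geometries. The two carbon-oxygen contacts appear as C2-O5 with a bond order of 0.30 at the transition state and C1-O5 with a bond order of 0.33. The carbon frame shows C9-C2 with a bond order of 1.37 and C1-C9 with a bond order of 1.44. On how much each carbon-oxygen bond has changed: C2-O5 has made 32% of its change in bond order, and C1-O5 has made 65% of its change in bond order. The charges that the calculation gives are C2 with a charge of 0.17 e, C1 with a charge of 0.00 e and O5 with a charge of -0.41 e.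

The question of height needs a convention: unless something else is named, an energy here is an electronic energy at B3LYP-D3/TZVP in the gas phase, and a barrier is counted from the reactant as the data set optimised it on its own. The energies are the RGD1 data set's own, at B3LYP-D3/TZVP; the set assigned the saddle point to this reaction with a trained classifier and reports no path followed from it at a DFT level; bond orders and charges are ours, at B3LYP-D3(BJ)/def2-SVP on the data set's geometries. The calculation gives a barrier of 44.8 kcal/mol in electronic energy at B3LYP-D3/TZVP in the gas phase (above the reactant as the data set optimised it on its own). Between the two sides it gives a -3.3 kcal/mol reaction energy in electronic energy at B3LYP-D3/TZVP in the gas phase (between the molecules of the two sides, each as the data set optimised it on its own). For the way back it gives a reverse barrier of 48.0 kcal/mol in electronic energy at B3LYP-D3/TZVP in the gas phase (above the product as the data set optimised it on its own).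

The verdicts, item by item. On the barrier: the blind forecast of 29.0 kcal/mol for the barrier in electronic energy at B3LYP-D3/TZVP in the gas phase (above the reactant as the data set optimised it on its own) lies 15.8 kcal/mol under the calculated value. On the forming bond: the blind forecast of 2.35 Å for C2-O5 at the transition state is 0.08 Å longer than the calculated value and counts as a hit. On the breaking bond: the forecast of 2.25 Å for C1-O5 is exactly the calculated value and counts as a hit. On the position of the transition state: the blind forecast that the transition state would be central holds: the transition state is central.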